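The forecaster could see the structures, the list of bonds that change, the level and the medium; it could see no number from the calculation. The reaction in front of it was `C=[C:4]=[CH:3][CH:9](O)[CH2:8][CH3:2]>>[CH2:2]=[CH2:8].C=[CH:4]/[CH:3]=[CH:9]/O`.

What does the drawing fix? C4 is the central carbon of the allene in the reactant, and C3 joins it to C9, the carbon that bears the hydroxyl group. C9 is bonded to C8, and C8 to the methyl carbon C2, which holds H2. C2-H2 breaks, C8-C9 breaks and C4-H2 forms. C8-C2 rises to a double bond, C9-C3 rises to a double bond, and C4-C3 drops to a single bond. At the transition state the reacting atoms H2, C2, C8, C9, C3 and C4 form a ring of six atoms.

How high should the climb be? The forecaster reasoned that the step was a concerted retro-ene fragmentation. It reasoned that hydrogen delivery to C4 should turn the cumulated double bonds into a conjugated diene, and that the forming double bond between C3 and C9 should already share in that stabilisation. It argued that the hydroxyl group on C9 should feed lone-pair density into that forming double bond and should weaken C8-C9. The forecaster concluded that these two effects should bring the barrier below that of an unactivated retro-ene step.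

What should the saddle point look like? The forecaster expected a roughly symmetric hydrogen transfer, slightly ahead on the donor side. It pictured C4-H2 as still the longer of the two partial bonds to hydrogen. The forecaster judged that the transition state should be central, with hydrogen transfer near its midpoint and C8-C9 cleavage advanced but incomplete.

What kind of path does the calculation describe? The path has a single stage. The saddle point on it has a single imaginary frequency of 1109i cm-1. Of the stretching of the three forming and breaking bonds in the imaginary mode, C2-H2 makes up 51%, and of the stretching of the three forming and breaking bonds in the imaginary mode, C4-H2 makes up 45%. For the carbon-carbon bond, of the stretching of the three forming and breaking bonds in the imaginary mode, C8-C9 makes up 3%.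

How high is the climb? Unless something else is named, an energy here is an electronic energy at ωB97M-V/def2-TZVP on geometries from B3LYP-D3(BJ)/def2-SVP in the gas phase, and a barrier is counted from the minimum at the reactant end of the path. Across the whole step lies a reaction energy in electronic energy between the minima at the two ends of the path at ωB97M-V/def2-TZVP//B3LYP-D3(BJ)/def2-SVP in the gas phase that comes to 9.7 kcal/mol. The calculation gives a 58.6 kcal/mol barrier in electronic energy above the minimum at the reactant end of the path at ωB97M-V/def2-TZVP//B3LYP-D3(BJ)/def2-SVP in the gas phase. The blind forecast of 45.0 kcal/mol for the barrier in electronic energy above the minimum at the reactant end of the path at ωB97M-V/def2-TZVP//B3LYP-D3(BJ)/def2-SVP in the gas phase was 13.6 kcal/mol too low.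

Where does the hydrogen stand at the top? The reactant end of the path carries a C2-H2 distance of 1.10 Å at the reactant end of the path, and the optimised structure of the transition state has a C2-H2 distance of 1.43 Å at the transition state. The forecast of 1.37 Å for C2-H2 was 0.06 Å too short, which counts as a hit.

The receiving side comes next. The product end of the path has a C4-H2 distance of 1.10 Å at the product end of the path, and the transition state has a C4-H2 distance of 1.31 Å at the transition state. For the forming bond, the forecast of 1.45 Å for C4-H2 was 0.14 Å too long. Set side by side, C4-H2 at the transition state, 1.31 Å, is shorter than C2-H2, 1.43 Å. The forecaster's guess that C4-H2 would be the longer of the two did not hold.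

What of the carbon-carbon bond that breaks? The path opens with a C8-C9 distance of 1.53 Å at the reactant end of the path and reaches a C8-C9 distance of 2.01 Å at the transition state.

Does charge move along the way? By bond order is meant the Wiberg bond order in the IAO basis, by charge the IAO charge, at B3LYP-D3(BJ)/def2-SVP. H2 carries 0.13 e on H2 at the reactant end of the path and 0.13 e on H2 at the transition state. C4 carries 0.03 e on C4 at the reactant end of the path and -0.07 e on C4 at the transition state. C2 carries -0.38 e on C2 at the reactant end of the path and -0.34 e on C2 at the transition state.

How far has each bond come at the top? The computed structure shows C4-H2 with a bond order of 0.51, C2-H2 with a bond order of 0.42 and C8-C9 with a bond order of 0.51. The other three carbon-carbon bonds show C8-C2 with a bond order of 1.38, C9-C3 with a bond order of 1.33 and C4-C3 with a bond order of 1.38. Counted as progress, C4-H2 stands at 54% of its change in bond order, C2-H2 stands at 57% of its change in bond order, and C8-C9 stands at 48% of its change in bond order. C2-H2 and C4-H2 are about equally far along at the transition state. Along the path C4-H2 and C8-C9 change together. Over the whole set, the three forming and breaking bonds have made 53% of their change in bond order on average at the transition state. As for the look of the transition state, the blind forecast that the transition state would be central holds: the saddle point is central.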